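`CCOc1ccc(/[N:8]=[CH:4]/[C:9](C)=[N+:3]=[N-:5])cc1`

One bond has to be made, N8-N5, and the drawing breaks none: `CCOc1ccc(/[N:8]=[CH:4]/[C:9](C)=[N+:3]=[N-:5])cc1>>CCOc1ccc(-[n:8]2[cH:4][c:9](C)[n:3][n:5]2)cc1`. As drawn, from left to right, this step is a ring closure of an alpha-diazoimine to a 1,2,3-triazole. Trust nothing yet beyond the drawing, and read it atom by atom. On the left, N8 carries the ring with the ethoxy group and is drawn double to C4. C4 bears one hydrogen and is joined by a single bond to C9. C9 carries the methyl group and is drawn double to N3, and N3 is drawn double to N5. N3 carries the formal plus, N5 the formal minus. N8 and N5 are the two ends of this chain. N8 has two bonded neighbours on this side, C4 and a carbon of its ring, and N5 has one, N3.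

On the right, the triazole is a five-membered ring. Its ring atoms run N8, C4, C9, N3, N5, and N5 is joined back to N8. N8 now has three bonded neighbours, and N5 has two, N3 and N8. C4 keeps its hydrogen. The methyl group stays on C9, and the ring with the ethoxy group stays on N8. N8-C4, C4-C9 and N3-N5 are ring bonds of the product.

Now the calculation, and its terms. What follows is electronic energy at B3LYP-D3(BJ)/def2-SVP in the gas phase wherever nothing else is named, with each barrier counted from the minimum at the reactant end of the path. The bond orders are of Wiberg's kind, in the IAO basis.

Take the new bond, N8-N5, and take no claim about it unseen. How long is it near the start, and what order does it carry? At 1% of the stretch of the path in which the bonds change the electronic energy at B3LYP-D3(BJ)/def2-SVP in the gas phase is 5.2 kcal/mol above the minimum at the reactant end of the path, with N8-N5 at 2.64 Å (bond order 0.13). Where, then, does the transition state lie? The transition state lies at 29% of the stretch of the path in which the bonds change. Is it early or late, by the bond changes? Judged by how far the bond changes have come, the transition state is early. How high does it stand? The climb comes out as a 6.6 kcal/mol barrier in electronic energy above the minimum at the reactant end of the path at B3LYP-D3(BJ)/def2-SVP in the gas phase. Beside it stands an 8.8 kcal/mol barrier in electronic energy above the minimum at the reactant end of the path at ωB97M-V/def2-TZVP//B3LYP-D3(BJ)/def2-SVP in the gas phase. The path runs in one stage.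

Where does N8-N5 reach the middle of its change? N8-N5 reaches half of its change at 62% of the stretch of the path in which the bonds change. Then take N8-N5 once again. What length and order does it show at the next point worth checking? At 73% of the stretch of the path in which the bonds change the electronic energy at B3LYP-D3(BJ)/def2-SVP in the gas phase is 0.1 kcal/mol above the minimum at the reactant end of the path, with N8-N5 at 1.76 Å (bond order 0.80). At 73% of that stretch the path is not yet at its end: the energy there lies 21.8 kcal/mol above the minimum at the product end of the path. The whole step has a reaction energy in electronic energy between the minima at the two ends of the path at B3LYP-D3(BJ)/def2-SVP in the gas phase that comes to -21.7 kcal/mol.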